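In `C[C:6](C)=[S+:1][O-:4].CC[C:7]#[C:5]C>>CC[C:7]1=[C:5](C)[C:6](C)(C)[S:1][O:4]1` two bonds have to be made, C6-C5 and O4-C7. What has to be broken? Nothing is drawn as cut outright, yet the drawn bonds change: C6-S1 drops to a single bond, and the triple bond C5-C7 is drawn double in the product. The formal charges on S1 and O4 are gone on the right-hand side. The product carries a five-membered ring of O4, C7, C5, C6 and S1. The ethyl group stays on C7, the methyl group stays on C5, and C6 keeps its two methyl groups.

As drawn, from left to right, this step is a 1,3-dipolar cycloaddition of a sulfine (a thiocarbonyl oxide) to an alkyne.

A sceptic wants the terms of any barrier stated with it. From which starting point is it counted? Which level of theory stands behind it, and which medium? How far does the number move when one of these is changed?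

Barriers are counted from the separated molecules; unless something else is named they are given in electronic energy, in the gas phase, at ωB97M-V/def2-TZVP//B3LYP-D3(BJ)/def2-SVP. What height does the saddle point have? The calculation gives a barrier of 25.5 kcal/mol in electronic energy above the separated molecules at ωB97M-V/def2-TZVP//B3LYP-D3(BJ)/def2-SVP in the gas phase.

The two partners also meet in a complex at the reactant end of the path, and that minimum is a starting point of its own. The same saddle point carries a barrier of 30.4 kcal/mol in electronic energy above the complex of the two partners at ωB97M-V/def2-TZVP//B3LYP-D3(BJ)/def2-SVP in the gas phase. And how far apart do the two zeros lie where the geometries were optimised? Counted from the complex of the two partners the barrier in electronic energy at B3LYP-D3(BJ)/def2-SVP in the gas phase is 7.7 kcal/mol higher than counted from the separated molecules. Keep basis-set superposition in mind: with a double-zeta basis, partners that sit close use each other's basis functions, so the complex and the saddle point both come out a few kcal/mol too low relative to the separated molecules.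

Next comes the level. Keep the geometries fixed and change only the method behind the energy: what does each one give? With the saddle point and the minima on both sides kept as optimised at B3LYP-D3(BJ)/def2-SVP, the barrier in electronic energy above the separated molecules in the gas phase comes to 15.8 kcal/mol at B3LYP-D3(BJ)/def2-SVP, 24.8 kcal/mol at B3LYP/6-31G(d), 15.2 kcal/mol at B3LYP-D3(BJ)/6-31G(d) and 25.5 kcal/mol at ωB97M-V/def2-TZVP. How large is each shift against the level of the geometries? Going from B3LYP-D3(BJ)/def2-SVP to B3LYP/6-31G(d)//B3LYP-D3(BJ)/def2-SVP, in electronic energy in the gas phase, raises the barrier, counted from the separated molecules, by 9.0 kcal/mol, while going from B3LYP-D3(BJ)/def2-SVP to B3LYP-D3(BJ)/6-31G(d)//B3LYP-D3(BJ)/def2-SVP, in electronic energy in the gas phase, moves the barrier, counted from the separated molecules, by 0.6 kcal/mol, which counts as about the same.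

The medium remains to be tested. What does a continuum around the molecules do to the count? Going from the gas phase to a conductor-like polarizable continuum model of acetonitrile at B3LYP-D3(BJ)/def2-SVP, in electronic energy, raises the barrier, counted from the separated molecules, by 3.3 kcal/mol, and going from the gas phase to the SMD (solvation model based on density) continuum model of acetonitrile at B3LYP-D3(BJ)/def2-SVP, in electronic energy, raises the barrier, counted from the separated molecules, by 3.7 kcal/mol. And with the other solvent? Going from the gas phase to a conductor-like polarizable continuum model of toluene at B3LYP-D3(BJ)/def2-SVP, in electronic energy, raises the barrier, counted from the separated molecules, by 1.8 kcal/mol, and going from the gas phase to the SMD (solvation model based on density) continuum model of toluene at B3LYP-D3(BJ)/def2-SVP, in electronic energy, raises the barrier, counted from the separated molecules, by 2.7 kcal/mol.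

Where does the step lead once the ring is closed? The path has a reaction energy in electronic energy between the minima at the two ends of the path at B3LYP-D3(BJ)/def2-SVP in the gas phase that comes to -45.5 kcal/mol. The step shows a reaction energy in electronic energy between the minima at the two ends of the path at ωB97M-V/def2-TZVP//B3LYP-D3(BJ)/def2-SVP in the gas phase that comes to -38.4 kcal/mol.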